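`C[C:7]1=[CH:2]C[CH:8]=[CH:3]1.C[CH:6]=[O:9]>>C[C:7]1=[CH:3][C@H:8]2C[C@@H:2]1[C@H:6](C)[O:9]2`

`N#C[C:7]1=[CH:2]C[CH:8]=[CH:3]1.C[CH:6]=[O:9]>>C[C@@H:6]1[C@@H:2]2C[C@@H:8]([CH:3]=[C:7]2C#N)[O:9]1`

As drawn, from left to right, either reaction is a hetero-Diels-Alder reaction of a diene with a heterodienophile.

Both the methyl member and the cyano member use the same aldehyde, acetaldehyde, with its carbonyl carbon labelled C6 and its oxygen O9, and the same five-membered carbon ring, a cyclopentadiene with double bonds at C2-C7 and C3-C8 and one ring methylene between C2 and C8. Read along the ring, the diene runs C2, C7, C3, C8, so C2 and C8 are its two ends. In both reactions two bonds form: C2-C6 and C8-O9. No bond breaks. C2-C7 drops to a single bond, C3-C8 drops to a single bond, C6-O9 drops to a single bond, and C7-C3 rises to a double bond. The one change sits on C7, an inner carbon of the diene: the methyl member carries a methyl group there, the cyano member a cyano group. C7 takes part in neither new bond; it stands next to C2, the carbon that bonds to C6. Each product is a bridged bicycle. Its six-membered ring runs C2, C7, C3, C8, O9, C6, the ring methylene bridges C2 and C8, C6 keeps the methyl group of the aldehyde, and the varied group stays on C7, one end of the ring double bond.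

One set of geometries, from the gas phase, serves both media; gaps of 1.0 kcal/mol or less are left uncalled; the barriers are given in electronic energy, all of them at B3LYP-D3(BJ)/def2-SVP; a barrier means, for both members, the height above the separated molecules. Each member's transition state is the exo one; the endo paths are not compared here.

In the gas phase the barrier is 17.9 kcal/mol for the methyl member and 19.8 kcal/mol for the cyano member: the methyl member has the lower barrier, by 1.9 kcal/mol.

In a conductor-like polarizable continuum model of acetonitrile, the methyl member has a barrier of 18.0 kcal/mol and the cyano member one of 21.5 kcal/mol, a gap of 3.5 kcal/mol with the methyl member as the lower.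

The change from the gas phase to the conductor-like model of acetonitrile moves the methyl member's barrier by +0.1 kcal/mol and the cyano member's by +1.7 kcal/mol; the gap, the cyano member's barrier less the methyl member's, goes from +1.9 kcal/mol to +3.5 kcal/mol: a move of 1.6 kcal/mol.

Among 501 counted pairs that 513 reactions of the class form, the median size of a barrier's move is 0.9 kcal/mol, that of a gap's move 0.6 kcal/mol; 1.3 kcal/mol or less is the move of eight gaps in ten; the order that is called in the gas phase, in 350 pairs, stands in the conductor-like model of acetonitrile in 322, is turned round in none and is too close to call in 28; this pair is one of those counted.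

As for a further pair of this class, the gap in the conductor-like model of acetonitrile is usually found within 1.3 kcal/mol of the gap in the gas phase; a barrier by itself moves by 0.9 kcal/mol in the median, more than a gap (0.6 kcal/mol) but less than twice as far; the 1.3 kcal/mol comes from the spread of the gaps' moves and says nothing of the error of the continuum model.

Worked on this pair: a move of 1.6 kcal/mol, beyond the allowance of 1.3 kcal/mol; the order of the two holds, with the methyl member the lower in the gas phase as in the conductor-like model of acetonitrile.

How often such an estimate holds was counted on some computed cases of the class; for further cases it may hold less often.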